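What does this step do to its bonds, and what should I allow for on its barrier?

The bonds to be made and broken stand in `CCC[C@@:8](C)([CH3:1])[N+:3](=[O:2])[O-:6]>>CCC[C:8](C)=[CH2:1].[N:3](=[O:2])[OH:6]`: H1-O6 forms, H1-C1 breaks and C8-N3 breaks. As drawn, from left to right, this step is a five-centre loss of nitrous acid from a nitroalkane.

Let us take the reactant slowly. In `CCC[C:8](C)([CH3:1])[N+:3](=[O:2])[O-:6]` the nitro group is attached through N3 to C8, a tertiary carbon. C8 bears four groups: the nitro group, the methyl group C1, a second methyl group and a propyl chain. It carries no hydrogen of its own. H1 is one of the three hydrogens on C1.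

Now look at the nitro group. N3 has a formal positive charge, O2 is its doubly bonded oxygen, and O6 is its singly bonded oxygen with a formal negative charge. Read along the reactant, O6, N3, C8, C1 and H1 form one chain of five atoms, with H1 and O6 at its two ends. As drawn, N3-O2 is a double bond on both sides of the arrow, and N3-O6 is a single bond on both sides. No bond of the propyl chain or of the second methyl group stands among those that change.

On the product side, C1-C8 rises to a double bond in the alkene `[CH2:1]=[C:8](C)CCC`, where C1 is a methylene end and C8 bears the second methyl group and the propyl chain. In `[O:2]=[N:3][OH:6]`, O6 bears the former H1, and N3 bears its two oxygens and no formal charge.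

Both barriers are electronic energies in the gas phase, counted from the reactant at its lowest located minimum, on geometries from B3LYP-D3(BJ)/def2-SVP. -2.2 kcal/mol: by so much this step's barrier moves from B3LYP-D3(BJ)/def2-SVP, 42.9 kcal/mol, to B3LYP-D3(BJ)/def2-TZVP, 40.7 kcal/mol. In its class, 37 steps computed alike, the same change comes to -1.2 kcal/mol in the median and to between -2.1 kcal/mol and -0.6 kcal/mol in eight of ten: this step lies under the lower end of that span. What to allow for on a next step of this class computed alike: 0.9 kcal/mol around the barrier at B3LYP-D3(BJ)/def2-SVP with the class's median added, as in eight of ten or more of these steps. For this step the sum is 41.7 kcal/mol and the barrier at B3LYP-D3(BJ)/def2-TZVP 40.7 kcal/mol: 1.0 kcal/mol apart, outside the allowance; without the median added the miss is 2.2 kcal/mol; this step is itself among the 37 steps counted.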